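Look at the two molecules as drawn, `CO[c:5]1[cH:8][cH:4]o[cH:7]1` and `Brc1ccc(C[CH:9]=[O:3])cc1`. What sits where? The methoxy group stands on C5, and C5 is bonded to C7 and C8. C7 and C4 are the two carbons flanking the ring oxygen. C7 has the substituted carbon beside it, and C4 has C8. In the second molecule C9 is double-bonded to O3 and carries the bromobenzyl arm.

Which bonds must form? The carbonyl has to bridge C4 and C7, and it can do that two ways round. In the meta pairing C7-C9 forms and C4-O3 forms, as in `CO[c:5]1[cH:8][cH:4]o[cH:7]1.Brc1ccc(C[CH:9]=[O:3])cc1>>CO[C:5]1=[CH:8][C@H:4]2O[C@@H:7]1[C@@H:9](Cc1ccc(Br)cc1)[O:3]2`. In the para pairing C4-C9 forms and C7-O3 forms, as in `CO[c:5]1[cH:8][cH:4]o[cH:7]1.Brc1ccc(C[CH:9]=[O:3])cc1>>CO[C:5]1=[CH:8][C@@H:4]2O[C@H:7]1[O:3][C@H:9]2Cc1ccc(Br)cc1`. Either way C5-C8 rises to a double bond and C9-O3 drops to a single bond. Each pairing comes as endo and as exo, and you have four paths: endo meta ending in `COC1=C[C@@H]2O[C@H](Cc3ccc(Br)cc3)[C@H]1O2`, exo para in `COC1=C[C@@H]2O[C@H]1O[C@H]2Cc1ccc(Br)cc1`, exo meta in `COC1=C[C@@H]2O[C@H]1[C@@H](Cc1ccc(Br)cc1)O2` and endo para in `COC1=C[C@H]2O[C@@H]1O[C@H]2Cc1ccc(Br)cc1`.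

What would you expect from the drawings alone? A blind forecaster reasoned that the methoxy group on C5 would concentrate the diene's density on C7. It expected the aldehyde's empty orbital to sit mainly on C9. The forecaster expected that the lowest barriers would come where C7 reaches toward C9. It judged that the para paths should sit higher, with C9 on the weaker terminus C4 and O3 asked to bond to C7. The forecaster thought that only the bromobenzyl arm could tell endo from exo. It reasoned that the arm could fold back over the furan on the endo paths, and that this contact should lower the energy. The forecaster expected that endo would edge exo within each pairing, and that the gap between the pairings would exceed the gap between endo and exo.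

How high are the four passes? Energies are given in electronic energy at ωB97M-V/def2-TZVP//B3LYP-D3(BJ)/def2-SVP in the gas phase and a barrier is counted from the separated molecules, unless something else is named. The blind forecast that the barriers would rise in the order the endo meta path, the exo meta path, the endo para path and the exo para path holds as far as the calculation tells them apart: in rising order of the barrier in electronic energy above the separated molecules at ωB97M-V/def2-TZVP//B3LYP-D3(BJ)/def2-SVP in the gas phase: the endo meta path, 17.8 kcal/mol, and the exo meta path, 17.8 kcal/mol, about the same; the endo para path, 22.6 kcal/mol; the exo para path, 23.7 kcal/mol.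

Look closer at the two meta paths. The barrier in electronic energy above the separated molecules at ωB97M-V/def2-TZVP//B3LYP-D3(BJ)/def2-SVP in the gas phase of the endo meta path and that of the exo meta path lie 0.0 kcal/mol apart, which counts as about the same. For this pair, the endo meta path and the exo meta path lie too close to name a winner. Now set the para paths beside the endo meta path. The barrier in electronic energy above the separated molecules at ωB97M-V/def2-TZVP//B3LYP-D3(BJ)/def2-SVP in the gas phase of the endo meta path lies 4.8 kcal/mol below that of the endo para path. The barrier in electronic energy above the separated molecules at ωB97M-V/def2-TZVP//B3LYP-D3(BJ)/def2-SVP in the gas phase of the exo para path lies 5.9 kcal/mol above that of the endo meta path.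

What do the transition states look like? On all four paths the reacting atoms form a ring of six atoms. How far has each bond come? The charges are IAO charges and the bond orders are of Wiberg's kind, in the IAO basis, at B3LYP-D3(BJ)/def2-SVP. The transition state is central in all four paths.

Take the paths in turn. At the transition state of the endo meta path, C7-C9 is further along than C4-O3. In figures, C7-C9 stands at 64% of its change in bond order at the transition state of the endo meta path, and C4-O3 stands at 36% of its change in bond order. Then, at the transition state of the exo para path, C4-C9 is further along than C7-O3. Here C4-C9 stands at 66% of its change in bond order at the transition state of the exo para path, and C7-O3 stands at 38% of its change in bond order. Now C7-C9 is further along than C4-O3 at the transition state of the exo meta path. Here C7-C9 stands at 69% of its change in bond order at the transition state of the exo meta path, and C4-O3 stands at 35% of its change in bond order. Then, at the transition state of the endo para path, C7-O3 is less advanced than C4-C9. Here C4-C9 stands at 67% of its change in bond order at the transition state of the endo para path, and C7-O3 stands at 38% of its change in bond order.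

Now the charges on the atoms that meet. The furan carbon bonding to O3 carries 0.19 e on C4 at the transition state of the endo meta path and 0.13 e on C7 at the transition state of the exo para path. On the other two paths that carbon carries 0.18 e on C4 at the transition state of the exo meta path and 0.13 e on C7 at the transition state of the endo para path. C9 carries 0.15 e on C9 at the transition state of the endo meta path and 0.13 e on C9 at the transition state of the exo para path. On the other two paths C9 carries 0.14 e on C9 at the transition state of the exo meta path and 0.13 e on C9 at the transition state of the endo para path.

Now a second set of barriers. The calculation has a barrier on the endo meta path of 15.3 kcal/mol in electronic energy above the separated molecules at B3LYP-D3(BJ)/def2-SVP in the gas phase. Beside it stands a barrier on the exo para path of 21.0 kcal/mol in electronic energy above the separated molecules at B3LYP-D3(BJ)/def2-SVP in the gas phase. Next comes a barrier on the exo meta path of 15.7 kcal/mol in electronic energy above the separated molecules at B3LYP-D3(BJ)/def2-SVP in the gas phase. Then there is a barrier on the endo para path of 19.2 kcal/mol in electronic energy above the separated molecules at B3LYP-D3(BJ)/def2-SVP in the gas phase.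

And the far ends of the paths, the products? In rising order of the reaction energy in electronic energy between the separate, relaxed molecules of the two sides at ωB97M-V/def2-TZVP//B3LYP-D3(BJ)/def2-SVP in the gas phase: the exo meta path, -6.6 kcal/mol, and the endo meta path, -6.3 kcal/mol, and the exo para path, -6.2 kcal/mol, and the endo para path, -5.6 kcal/mol, about the same.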